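`C[CH2:5][NH:6][CH:4]=[O:3]`

Start with what the drawing alone allows. In the reactant, C5 carries a methyl group and two hydrogens and is bonded to N6; N6 carries one hydrogen and is bonded to C4, which carries one hydrogen and a double bond to O3. The step as drawn is `C[CH2:5][NH:6][CH:4]=[O:3]>>[H]/[N:6]=[CH:4]/[O:3][CH2:5]C`. The ethyl group has left nitrogen and stands on oxygen: C5-O3 forms and C5-N6 breaks, N6-C4 rises to a double bond and C4-O3 drops to a single bond. N6 keeps its hydrogen, and C4 keeps its own.

At the saddle point the reacting atoms form a ring of four atoms. That saddle point and the minima on both sides were optimised at B3LYP-D3(BJ)/def2-SVP in the gas phase; every other level here is a single point on those geometries. Two things have to be known. How high is this saddle point, and how much does the figure depend on the level chosen?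

The figures need a common footing: barriers are counted from the minimum at the reactant end of the path; unless something else is named they are given in electronic energy, in the gas phase, at B3LYP-D3(BJ)/def2-SVP. For the height itself, the calculation gives a 71.4 kcal/mol barrier in electronic energy above the minimum at the reactant end of the path at B3LYP-D3(BJ)/def2-SVP in the gas phase. Is that figure tied to one level? The first single point brings a 71.9 kcal/mol barrier in electronic energy above the minimum at the reactant end of the path at B3LYP/def2-SVP//B3LYP-D3(BJ)/def2-SVP in the gas phase. The second yields a 75.7 kcal/mol barrier in electronic energy above the minimum at the reactant end of the path at M06-2X/def2-TZVP//B3LYP-D3(BJ)/def2-SVP in the gas phase. The third returns a 72.1 kcal/mol barrier in electronic energy above the minimum at the reactant end of the path at ωB97M-V/def2-TZVP//B3LYP-D3(BJ)/def2-SVP in the gas phase.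

The two ends of the path need the same scrutiny. What separates them in energy? The optimisation level supplies a reaction energy of 17.9 kcal/mol in electronic energy between the minima at the two ends of the path at B3LYP-D3(BJ)/def2-SVP in the gas phase. The first single point brings a reaction energy of 17.8 kcal/mol in electronic energy between the minima at the two ends of the path at B3LYP/def2-SVP//B3LYP-D3(BJ)/def2-SVP in the gas phase. The second yields a reaction energy of 14.7 kcal/mol in electronic energy between the minima at the two ends of the path at M06-2X/def2-TZVP//B3LYP-D3(BJ)/def2-SVP in the gas phase. The third returns a reaction energy of 15.6 kcal/mol in electronic energy between the minima at the two ends of the path at ωB97M-V/def2-TZVP//B3LYP-D3(BJ)/def2-SVP in the gas phase.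

Now the differences in the barrier, one at a time. What does the dispersion term contribute? At B3LYP-D3(BJ)/def2-SVP, in electronic energy, the D3(BJ) dispersion term moves the barrier, counted from the minimum at the reactant end of the path, by 0.5 kcal/mol, which counts as about the same. And the step to the second single point? In electronic energy in the gas phase, the change from B3LYP-D3(BJ)/def2-SVP to M06-2X/def2-TZVP//B3LYP-D3(BJ)/def2-SVP raises the barrier, counted from the minimum at the reactant end of the path, by 4.3 kcal/mol. And the step to the third? In electronic energy in the gas phase, the change from B3LYP-D3(BJ)/def2-SVP to ωB97M-V/def2-TZVP//B3LYP-D3(BJ)/def2-SVP moves the barrier, counted from the minimum at the reactant end of the path, by 0.7 kcal/mol, which counts as about the same.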